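`CC(C)Cc1cccc(-[c:1]2[n:8][s:7][c:2](=O)[o:4]2)c1`

Bonds to keep track of here: C1-O4 and S7-C2, read off `CC(C)Cc1cccc(-[c:1]2[n:8][s:7][c:2](=O)[o:4]2)c1>>CC(C)Cc1cccc([C:1]#[N+:8][S-:7])c1.O=[C:2]=[O:4]`. As drawn, from left to right, this step is a loss of carbon dioxide from a 1,3,4-oxathiazol-2-one to a nitrile sulfide.

The reactant is `CC(C)Cc1cccc(-[c:1]2[n:8][s:7][c:2](=O)[o:4]2)c1`. It has two rings joined by one single bond: a benzene ring and a five-membered heterocycle whose ring atoms run C1, N8, S7, C2, O4 and back to C1. C1 is the ring carbon that carries the benzene ring, and its two ring neighbours are N8 and O4. C2 is the carbonyl carbon: it bears an exocyclic oxygen through a double bond, and its two ring neighbours are S7 and O4. N8 and S7 are ring neighbours and carry no substituents. The benzene ring has one further substituent, an isobutyl group attached through its methylene carbon, meta to the heterocycle. The bonds of the benzene ring and the isobutyl group stay as drawn.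

Two ring bonds break, C1-O4 and S7-C2, and that cuts the heterocycle into two fragments: C1, N8 and S7 in one, C2 and O4 with the exocyclic oxygen in the other. The nitrogen-sulfur bond stays intact. In `CC(C)Cc1cccc([C:1]#[N+:8][S-:7])c1`, C1-N8 is drawn as a triple bond, C1 bears the aryl group and N8 alone, N8 carries a formal plus charge, and S7 is now terminal with a formal minus charge. In `O=[C:2]=[O:4]`, C2-O4 is drawn as a double bond, and C2 bears two doubly bonded oxygens.

On geometries from B3LYP-D3(BJ)/def2-SVP throughout: electronic energies in the gas phase, with barriers from the reactant at its lowest located minimum. 33.7 kcal/mol at B3LYP/def2-SVP, 33.5 kcal/mol at B3LYP-D3(BJ)/def2-SVP: this step's barrier moves by -0.2 kcal/mol between the two. Its class, 97 steps computed alike, has a median of -0.2 kcal/mol for that change, with eight of ten from -0.4 kcal/mol to -0.1 kcal/mol: this step lies inside that span. The class's median move, -0.2 kcal/mol, is small: what counts on a next step of this class computed alike is the allowance: the barrier at B3LYP/def2-SVP with the median added came within 0.2 kcal/mol of the barrier at B3LYP-D3(BJ)/def2-SVP in eight of ten or more of these steps. Held against this step: the sum, 33.5 kcal/mol, lies 0.0 kcal/mol from the barrier at B3LYP-D3(BJ)/def2-SVP, 33.5 kcal/mol: inside the allowance. This step's barrier is better taken from ωB97M-V/def2-TZVP, which on the same geometries gives 41.0 kcal/mol.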